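This is what the forecaster saw: `O=C[C@@H]1[C@@H](c2ccco2)[C@H:4]2[CH:5]=[CH:6][C@@H:7]1[C:1](=O)[O:8]2>>O=[C:1]=[O:8].O=C[C@@H]1[C@@H](c2ccco2)[CH:4]=[CH:5][CH:6]=[CH:7]1`.

The step drawn here, read from left to right, is a retro-Diels-Alder loss of carbon dioxide from the bicyclic adduct of a 2-pyrone and an alkene.

The forecaster thought of the bridge at once. The forecaster pictured the ester bridge across C4 and C7 leaving whole as carbon dioxide.

I read the drawing myself before going on. C1 carries the carbonyl oxygen and is bonded to O8 and to C7. O8 is bonded to C4. So a two-atom bridge spans a six-membered ring. In that ring, C5 and C6 share the double bond. The saturated ring carbon next to C7 bears the formyl group. The saturated ring carbon next to C4 bears the furyl group. Two bonds break: C7-C1 and C4-O8. Then O8-C1 rises to a double bond, C5-C4 and C7-C6 rise to double bonds, and C6-C5 drops to a single bond. The ring keeps its six atoms and ends as a diene. That is the bond map. I commit to it and move on.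

Now the reasoning behind the forecast. The forecaster reasoned that a very stable small molecule would leave, that the bicycle would open, and that the diene would gain conjugation. The forecaster judged the product side strongly downhill. The forecaster argued that the lone pairs on O8 should help the cleavage of C4-O8, and that this should ease the barrier. The forecaster judged C4-O8 the weaker bond and expected it to stretch well beyond its normal length. C7-C1 should stretch as well. With the products so far downhill, the transition state should come early, and both bonds should be only partly extended.

Time for numbers, one at a time. Unless something else is named, an energy here is an electronic energy at ωB97M-V/def2-TZVP on geometries from B3LYP-D3(BJ)/def2-SVP in the gas phase and a barrier is counted from the reactant at its lowest located minimum.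

I start with the height of the pass. For this loss of carbon dioxide the calculation gives a barrier that comes to 38.3 kcal/mol in electronic energy above the reactant at its lowest located minimum at ωB97M-V/def2-TZVP//B3LYP-D3(BJ)/def2-SVP in the gas phase.

The blind forecast of 32.0 kcal/mol for the barrier in electronic energy above the reactant at its lowest located minimum at ωB97M-V/def2-TZVP//B3LYP-D3(BJ)/def2-SVP in the gas phase came out 6.3 kcal/mol too low.

I turn to the two ends of the step. The whole step carries a reaction energy of -3.1 kcal/mol in electronic energy between the separate, relaxed molecules of the two sides at ωB97M-V/def2-TZVP//B3LYP-D3(BJ)/def2-SVP in the gas phase. In electronic energy at this level, the step is less downhill than the forecaster expected.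

Next, the geometry of the pass itself. The transition state has a single imaginary frequency of 496i cm-1. Of the stretching of the two breaking bonds in the imaginary mode, C7-C1 makes up 64%.

I take the carbon-carbon bond now. C7-C1 starts from a C7-C1 distance of 1.53 Å at the reactant end of the path and reaches a C7-C1 distance of 1.78 Å at the transition state.

The forecast of 2.15 Å for C7-C1 came out 0.37 Å too long.

Now the carbon-oxygen bond. The same two points of the path give a C4-O8 distance of 1.45 Å at the reactant end of the path and a C4-O8 distance of 2.21 Å at the transition state.

The forecast of 2.05 Å for C4-O8 came out 0.16 Å too short.

Distances are settled, so I go to the electrons. By bond order is meant the Wiberg bond order in the IAO basis, by charge the IAO charge, at B3LYP-D3(BJ)/def2-SVP.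

I begin with the two bonds that break. The bond order of C7-C1 at the transition state, 0.60, is larger than that of C4-O8, 0.26.

Then the ring. The computed saddle point has C5-C4 with a bond order of 1.43 at the transition state, C6-C5 with a bond order of 1.46 and C7-C6 with a bond order of 1.26.

The leaving unit comes next, and its computed structure has O8-C1 with a bond order of 1.52.

I check the bridge oxygen as well. O8 carries -0.34 e on O8 at the reactant end of the path and -0.44 e on O8 at the transition state.

One question remains: how far along is the step at its top? C7-C1 has covered 36% of the way to its product bond order. C4-O8 has covered 71% of the way to its product bond order. On average the two breaking bonds stand at 54% of their change in bond order. Along the path the bonds change in one stage.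

The blind forecast that the transition state would be early does not hold: the saddle point is central.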